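The bonds to be made and broken are read from the labelled reaction `COc1ccc([C:9]2=[CH:1][C@H:6]3O[C@@H:4]2[CH:7]=[CH:8]3)cc1>>COc1ccc([C:9]#[CH:1])cc1.o1[cH:6][cH:8][cH:7][cH:4]1`. Two bonds break, C6-C1 and C4-C9; what is made on the product side consists of changes of order between atoms already joined. The step drawn here, read from left to right, is a retro-Diels-Alder loss of an alkyne from a 7-oxanorbornadiene to a furan.

The reactant `COc1ccc([C:9]2=[CH:1][C@@H:6]3[CH:8]=[CH:7][C@H:4]2O3)cc1` is a bicycle: a six-membered carbon ring holding two carbon-carbon double bonds and spanned by a single bridging oxygen atom. The bridgehead carbons are C6 and C4, each bearing one hydrogen and bonded to that oxygen. C6 is bonded to C1 by one of the bonds that break, and C4 to C9 by the other. The double bond C9-C1 has one hydrogen on C1, while C9 carries an aryl group, a benzene ring with a methoxy group para to C9. That aryl group is the only substituent on these four carbons other than hydrogen and the bridge. The second ring double bond lies between C7 and C8.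

One product, `[CH:1]#[C:9]c1ccc(OC)cc1`, is a terminal alkyne made of the two-carbon unit and its aryl group, and in it C9-C1 rises to a triple bond. The other product, `[cH:7]1[cH:8][cH:6]o[cH:4]1`, is furan, a five-membered ring of four carbons and one oxygen. Its carbons are C6, C8, C7 and C4. In its Kekulé drawing, C6-C8 and C7-C4 rise to double bonds, and C8-C7 drops to a single bond.

The class is one in which one molecule becomes two; energies, geometries and harmonic frequencies alike come from B3LYP-D3(BJ)/def2-SVP, gas phase; the two reaction energies told here are taken between the separate, relaxed molecules of the two sides, as the product side's energy less the reactant side's. This step's reaction energy is 11.8 kcal/mol in electronic energy and 8.4 kcal/mol with zero-point energy: a correction of -3.4 kcal/mol. Every vibration keeps some energy even at absolute zero, its zero-point energy; two molecules made from one have fewer vibrations together than the one had. Over all 8,144 computed steps in which one molecule becomes two, whatever their class, none larger than 24 non-hydrogen atoms, the median correction is -3.8 kcal/mol, four in five from -5.0 kcal/mol to -2.4 kcal/mol; without a class to go by, the estimate is the electronic reaction energy less 3.8 kcal/mol, give or take 1.4 kcal/mol. In this one class 242 steps are counted: median correction -3.8 kcal/mol, four fifths of them between -4.4 kcal/mol and -3.0 kcal/mol; this step lies inside that range. To estimate the reaction energy with zero-point energy of a further step of this class, take 3.8 kcal/mol off its electronic reaction energy and allow 0.8 kcal/mol (how far that range reaches from its median); the two margins come from how far the corrections scatter; the error of the level itself is in neither. On this step, by the count of molecules alone, 11.8 kcal/mol less 3.8 kcal/mol gives 8.0 kcal/mol, 0.4 kcal/mol from the computed 8.4 kcal/mol: inside the count's margin of 1.4 kcal/mol. With the class known, 11.8 kcal/mol less 3.8 kcal/mol comes to 8.0 kcal/mol, which leaves 0.4 kcal/mol to the computed 8.4 kcal/mol, inside the class's margin of 0.8 kcal/mol; of the two rules neither lands nearer.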